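`[Pd+:2](<-[P:6](C)(C)C)([CH2:1][CH2:5]c1ccc(N)cc1COc1cccc2cnccc12)<-[P:3](C)(C)C`

Look first at what touches the metal: Pd2 carries P3 and P6, each bearing methyl groups, and C1, which leads to C5. From C5 the chain reaches an aromatic ring with an amino group para to C5 and, beside C5, an ether arm ending in a fused ring system with a ring nitrogen. Here is the whole step. `[Pd+:2](<-[P:6](C)(C)C)([CH2:1][CH2:5]c1ccc(N)cc1COc1cccc2cnccc12)<-[P:3](C)(C)C>>[PdH+:2]<-1(<-[CH:5](c2ccc(cc2COc2c3ccncc3ccc2)N)=[CH2:1]1)(<-[P:3](C)(C)C)<-[P:6](C)(C)C` The step is the loss of a beta hydrogen from a cationic palladium alkyl to the metal. How do you read the marks in this drawing? An arrow in the drawing marks a ligand atom that lends electrons to the metal, and arrows from neighbouring carbons stand together for one side-on hold. Both energies and geometries were produced by OrbMol v2 (a neural network potential). Now take stock of the metal's company. At the start Pd2 holds two trimethylphosphine ligands, and the whole carries a single positive charge, and the counterion was left out. What changes in the step? By the drawing, Pd2-H5 forms, and C5-H5 breaks; C5 joins Pd2 as part of the bound alkene. Is anything hidden from view? At the start H5 and C5 are held by Pd2 in an agostic contact that is not drawn. And what lies across the metal? On Pd2, C1 lies opposite P6 at the start and the former H5 opposite P3 at the end, and no rearranged form was examined.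

A forecaster saw the structures, the kind of step and a remark on the starting form, and no number. The forecaster reasoned that the C5-H5 bond already leaned on the metal, which paid for much of the approach: no ligand had to leave, and H5 already held the site for the hydride. It thought the positive charge made the metal electrophilic, ready to pull H5 away with its electron pair. It judged that the para amino group would support developing positive character at C5, and that the emerging styrene-like alkene would help as well, each lowering the barrier modestly. Against this, it noted that H5 sat opposite P3, a strong donor, which made a poor partner for the forming hydride late on the path. It treated the small phosphines as a minor matter and the ether arm as a bystander. It therefore looked for a low barrier and a fairly late saddle point, with the bond from Pd2 to H5 almost finished and C5-H5 well stretched.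

OrbMol v2 approximates ωB97M-V/def2-TZVPD, and a small network trained at this level on like steps corrected its electronic energies. Electronic energies hold no zero-point energy, while a hydrogen moves in this step. Counting starts at the first minimum, in gas-phase electronic energy, unless said otherwise. The step needs a climb of 3.2 kcal/mol in electronic energy to the saddle point. One starting conformer underlies the barrier. How did the forecaster do? On the barrier in electronic energy the forecaster gave 6.0 kcal/mol, which is 2.8 kcal/mol too high. Add heat and entropy, and you reach 2.8 kcal/mol as the free energy of activation at 298 K and one atmosphere (Grimme's treatment of low modes). The correction enters the electronic energy only, and the thermal terms are the potential's own. Where does the path end? The end minus the start comes to 0.0 kcal/mol in electronic energy, and the two count as level. In free energy at 298 K, end minus start is 0.3 kcal/mol.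

Now follow the moving hydrogen. In the starting form C5-H5 is 1.20 Å, at the top of the barrier 1.67 Å. For C5-H5 in the transition state the guess came to 1.50 Å, 0.17 Å too short. And its new partner? Pd2-H5 is 1.59 Å at the top of the barrier and 1.55 Å in the final form. On Pd2-H5 at the saddle point the forecaster named 1.60 Å, which is 0.01 Å too long. What about the carbons on the metal? Pd2-C5 runs from 2.35 Å in the starting form to 2.34 Å at the top of the barrier. At the top of the barrier Pd2-C1 measures 2.15 Å; it is 2.04 Å in the starting form and 2.32 Å in the final form. Does the alkene take shape? In the starting form C1-C5 is 1.49 Å, at the top of the barrier 1.41 Å, in the final form 1.36 Å. And the phosphines? Pd2-P3 is 2.34 Å at the top of the barrier, against 2.26 Å in the starting form and 2.39 Å in the final form. Pd2-P6 is 2.36 Å in the starting form, 2.30 Å at the top of the barrier and 2.26 Å in the final form. Only this one step of the cycle was computed.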